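The bonds to be broken in `O=[C:2]1[CH2:7]/[C:9](=C/c2ccncc2)[O:6]1>>O=[C:2]=[O:6].C(c1ccncc1)=[C:9]=[CH2:7]` are C7-C2 and O6-C9, and no bond has to be made between atoms that stand apart in the reactant. As drawn, from left to right, this step is a loss of carbon dioxide from a 4-alkylidene beta-lactone to an allene. The reactant `O=[C:2]1[CH2:7]/[C:9](=C/c2ccncc2)[O:6]1` has a four-membered ring of C2, C7, C9 and O6. C2 is the carbonyl carbon of the lactone: it is bonded to the ring oxygen O6 and double-bonded to a further oxygen outside the ring. C7 is a methylene carbon between C2 and C9. C9 bears O6, C7 and an exocyclic double bond to a carbon with one hydrogen, and that carbon carries a pyridine ring through the position opposite the ring nitrogen. C2-O6 rises to a double bond. C2 and its two oxygens make up the carbon dioxide `O=C=O`. C7-C9 rises to a double bond. The other product is the allene `[CH2:7]=[C:9]=Cc1ccncc1`, with C9 as its central carbon and C7 as its methylene end. The barriers told here are electronic energies, all at B3LYP-D3(BJ)/def2-SVP; a solvent model enters by single points alone, on the geometries optimised in the gas phase; every barrier is taken from the reactant at its lowest located minimum. This step's barrier is 49.3 kcal/mol in the gas phase and 47.4 kcal/mol in a conductor-like polarizable continuum model of acetonitrile; that makes a shift of -1.9 kcal/mol. Across the 60 steps counted in this class, the median shift of the barrier is -2.1 kcal/mol; eight of ten lie between -3.6 kcal/mol and -0.5 kcal/mol; this step belongs to those counted and lies within that span. When a further step of the class is taken up, to get the barrier in the conductor-like model of acetonitrile, take 2.1 kcal/mol off the one in the gas phase, plus or minus 1.6 kcal/mol, the span's greatest distance from the median; what the margin covers is the shift's spread among the counted steps, not a model's error; at 1.6 kcal/mol the margin is over half of the median's 2.1 kcal/mol: the rule says which way the barrier shifts rather than how far. Worked through for this step, 49.3 kcal/mol less 2.1 kcal/mol equals 47.2 kcal/mol; the barrier computed in the conductor-like model of acetonitrile is 47.4 kcal/mol, so that 0.2 kcal/mol lies between the two, inside the margin; with nothing taken off the gap would be 1.9 kcal/mol.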